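Which bonds have to be made and which broken in `[CH2:2]=[S+:8][O-:7].CO[C:9]#[C:5]C>>CO[C:9]1=[C:5](C)[O:7][S:8][CH2:2]1`? Two have to be made: C2-C9 and O7-C5. Read the labels with care. C2 is the methylene carbon of `[CH2:2]=[S+:8][O-:7]`, bonded to S8, and S8 carries O7, so this partner brings three atoms to the new ring. In `C[C:5]#[C:9]OC`, C9 bears the methoxy group and C5 the methyl group, so this partner brings two atoms, C9 and C5. Is anything broken outright? The drawing cuts nothing. C2-S8 drops to a single bond, and the triple bond C9-C5 ends up as the ring's double bond. The formal charges on S8 and O7 are gone in `CO[C:9]1=[C:5](C)[O:7][S:8][CH2:2]1`, whose ring of five atoms holds C2, S8, O7, C5 and C9.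

The step drawn here, read from left to right, is a 1,3-dipolar cycloaddition of a sulfine (a thiocarbonyl oxide) to an alkyne.

The saddle point and the minima on both sides were optimised at B3LYP-D3(BJ)/def2-SVP, and at the saddle point the reacting atoms form a ring of five atoms. Every other level here is a single point on those geometries. So what can you ask? How high is the barrier at each level, and how far does the number differ from one level to another?

For the energies that come now, the level is B3LYP-D3(BJ)/def2-SVP in the gas phase, the energies are given in electronic energy and a barrier is counted from the separated molecules, unless something else is named.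

Three other levels stand on these structures, so you take three shifts before any barrier. Keep the basis set and change the functional part of the name: set against B3LYP-D3(BJ)/def2-SVP, B3LYP/def2-SVP//B3LYP-D3(BJ)/def2-SVP raises the barrier, counted from the separated molecules, by 6.0 kcal/mol; both barriers are in electronic energy in the gas phase. Change the functional part and the basis set in one go: set against B3LYP-D3(BJ)/def2-SVP, B3LYP/6-31G(d)//B3LYP-D3(BJ)/def2-SVP raises the barrier, counted from the separated molecules, by 5.2 kcal/mol; both barriers are in electronic energy in the gas phase. Now keep the functional part of the geometry's level and take a different basis set: set against B3LYP-D3(BJ)/def2-SVP, B3LYP-D3(BJ)/def2-TZVP//B3LYP-D3(BJ)/def2-SVP raises the barrier, counted from the separated molecules, by 6.1 kcal/mol; both barriers are in electronic energy in the gas phase.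

And the barriers themselves? You start from a barrier that comes to 11.6 kcal/mol above the separated molecules, in electronic energy at B3LYP-D3(BJ)/def2-SVP in the gas phase. Next you read a barrier that comes to 17.6 kcal/mol above the separated molecules, in electronic energy at B3LYP/def2-SVP//B3LYP-D3(BJ)/def2-SVP in the gas phase. Then comes a barrier that comes to 16.8 kcal/mol above the separated molecules, in electronic energy at B3LYP/6-31G(d)//B3LYP-D3(BJ)/def2-SVP in the gas phase. The row closes with a barrier that comes to 17.7 kcal/mol above the separated molecules, in electronic energy at B3LYP-D3(BJ)/def2-TZVP//B3LYP-D3(BJ)/def2-SVP in the gas phase.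

What about the energy between the two sides of the step? The row opens with a -68.9 kcal/mol reaction energy between the separate, relaxed molecules of the two sides, in electronic energy at B3LYP-D3(BJ)/def2-SVP in the gas phase. Then stands a -62.8 kcal/mol reaction energy between the separate, relaxed molecules of the two sides, in electronic energy at B3LYP/def2-SVP//B3LYP-D3(BJ)/def2-SVP in the gas phase. Next you find a -62.6 kcal/mol reaction energy between the separate, relaxed molecules of the two sides, in electronic energy at B3LYP/6-31G(d)//B3LYP-D3(BJ)/def2-SVP in the gas phase. The final entry is a -51.0 kcal/mol reaction energy between the separate, relaxed molecules of the two sides, in electronic energy at B3LYP-D3(BJ)/def2-TZVP//B3LYP-D3(BJ)/def2-SVP in the gas phase.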